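`C[C:5](O)=[O:6].C=[C:9]=[C:4](C)C`

With C5-C9 and O6-C4 to be made and the double bonds C4-C9 and C5-O6 to be reduced to single bonds in `C[C:5](O)=[O:6].C=[C:9]=[C:4](C)C>>C=[C:9]1[C@:5](C)(O)[O:6][C:4]1(C)C`, how far does the barrier of this step differ between two kinds of calculation, where does the step stand among its like, and what allowance carries over to a next step of its class?

The class of this step gathers steps that start from two molecules, drawn from a public data set and recomputed alike, in each of which, as here, a carbon-carbon bond forms, a carbon-oxygen bond forms, a carbon-carbon double bond becomes a single bond and a carbon-oxygen double bond becomes a single bond. In the steps of one class the same bonds change and the same ones share an atom; the members have at most 10 non-hydrogen atoms.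

One molecule is acetic acid: C5 is its carboxyl carbon, carrying a methyl group and a hydroxyl group, and O6 is its carbonyl oxygen. The other is an allene: C9 is the central carbon, doubly bonded to a methylene end and to C4, and C4 carries two methyl groups. C5-C9 forms between the carboxyl carbon and the central allene carbon, and O6-C4 forms between the carbonyl oxygen and the dimethyl end. C4-C9 drops to a single bond, and C5-O6 drops to a single bond. At the saddle point, C4, C5, O6 and C9 form a ring of four atoms. New in the product is a four-membered ring of three carbons and one oxygen: C5 now bears the methyl and hydroxyl groups as a stereocentre, C4 bears its two methyl groups, and C9 bears a double bond to the methylene carbon outside the ring.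

Electronic energies in the gas phase, barriers from the separated molecules; both levels on geometries from B3LYP-D3(BJ)/def2-SVP. From B3LYP-D3(BJ)/def2-SVP to ωB97M-V/def2-TZVP this step's barrier goes from 50.6 kcal/mol to 54.1 kcal/mol: by +3.5 kcal/mol. Its class, 193 steps computed alike, has a median of +1.0 kcal/mol for that change, with eight of ten from -0.5 kcal/mol to +3.1 kcal/mol: this step lies over the upper end of that span. A median move of +1.0 kcal/mol is less than the scatter around it: the allowance counts for more than the median; take the barrier at B3LYP-D3(BJ)/def2-SVP of a next step computed alike and add the median of its class; the barrier at ωB97M-V/def2-TZVP should lie within 2.1 kcal/mol of that: it held in eight of ten or more of these steps. Left as it stands, this step's 50.6 kcal/mol at B3LYP-D3(BJ)/def2-SVP lies 3.5 kcal/mol from its barrier at ωB97M-V/def2-TZVP; adding the median gives 51.6 kcal/mol and leaves 2.5 kcal/mol: outside the allowance. This step is itself among the 193 steps counted.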